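The bonds to be made in `[CH:8]#[N+:7][CH2-:9].C=CC[CH:1]=[CH2:4]>>C=CC[C@@H:1]1[CH2:9][N:7]=[CH:8][CH2:4]1` are C8-C4 and C9-C1. As drawn, from left to right, this step is a 1,3-dipolar cycloaddition of a nitrile ylide to an alkene. The ylide, `[CH:8]#[N+:7][CH2-:9]`, is a chain of three heavy atoms: C8 is a terminal carbon bearing one hydrogen and triple-bonded to N7, N7 carries the formal positive charge, and C9, a methylene carbon bonded to N7, carries the formal negative charge. The alkene partner, `C=CC[CH:1]=[CH2:4]`, is penta-1,4-diene, and the double bond that reacts lies between C4, an unsubstituted methylene end, and C1, which bears one hydrogen and an allyl group. C4-C1 drops to a single bond. New in the product, `C=CC[C@H:1]1[CH2:4][CH:8]=[N:7][CH2:9]1`, is a five-membered ring through C1, C9, N7, C8 and C4. In it N7 is double-bonded to C8, which bears one hydrogen; C9 and C4 are methylene groups; C1 is a stereocentre bearing the allyl group and one hydrogen; the formal charges are gone. The two barriers are taken from the separated molecules; one level serves throughout, B3LYP-D3(BJ)/def2-SVP, for geometries and harmonic frequencies too; free energies are for ideal gases at 1 atm each, 298.15 K; in this class two molecules meet at the saddle point. Three terms lead from the electronic barrier to the free energy of activation: zero-point energy, thermal enthalpy, and minus the temperature times the entropy, each as a change. This step's correction, +12.7 kcal/mol, is the barrier in free energy, 18.0 kcal/mol, less the electronic barrier, 5.3 kcal/mol. The entropy term alone comes to +11.9 kcal/mol: at the saddle point two molecules move as one unit, and free motion has turned into vibration. With 250 of the class's steps counted the median correction is +13.2 kcal/mol; four in five range from +12.6 kcal/mol to +13.9 kcal/mol; the step told here lies inside that range. Add 13.2 kcal/mol to a further step's electronic barrier to estimate its barrier in free energy; of the class's counted steps at least four in five lay within the margin, 0.7 kcal/mol. Applied here the rule yields 18.5 kcal/mol, the calculation 18.0 kcal/mol; that leaves 0.5 kcal/mol, which is inside the margin.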